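The forecaster could see the two drawn structures, the list of bonds that change and the boat arrangement that was asked for; it could see no length, no bond order and no energy. The reactant is `C/[CH:2]=[CH:5]\[CH2:8][O:3]/[CH:7]=[CH:1]/N1CCCC1` and the product is `C[C@H:2]([CH:5]=[CH2:8])[C@H:1](N1CCCC1)[CH:7]=[O:3]`. Read off these drawings, C1-C2 forms and O3-C8 breaks. C7-O3 rises to a double bond and so does C8-C5, while C1-C7 drops to a single bond, as does C5-C2. The six reacting atoms C1, C7, O3, C8, C5 and C2 close a ring of six at the saddle point, and the shape treated is the boat. A pyrrolidine ring stands on C1 and a methyl group on C2.

The forecaster reasoned, mistakenly, that the amino group on C1 should make this carbon a strong attacker (such a donor in fact raises the nucleophilicity of the far alkene carbon, here C7). It reasoned that the saddle point would therefore separate charge between the two fragments. The forecaster expected the carbon-oxygen bond to be stretched further than in an unsubstituted ether of this kind, and it expected the new carbon-carbon bond to be still long. The methyl group on C2 was thought to push in the same direction. The forecaster argued that both substituents should bring the barrier down, and it argued that the boat shape would cost something that this help could not remove. From the pair of lengths that it guessed, the forecaster concluded that the saddle point would lie on the reactant side of the midpoint.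

The geometry comes before the energies. For the bond that is made, the optimised saddle point has a C1-C2 distance of 2.71 Å at the transition state, against a C1-C2 distance of 1.56 Å at the product end of the path. The blind forecast of 2.30 Å for C1-C2 at the transition state was 0.41 Å too short. The bond that is given up starts from an O3-C8 distance of 1.41 Å at the reactant end of the path and stands at an O3-C8 distance of 2.11 Å at the transition state. On this second length, the forecast of 2.02 Å for O3-C8 was 0.09 Å too short, which counts as a hit.

How far each bond has come is a matter of bond orders; by bond order is meant the Wiberg bond order in the IAO basis, by charge the IAO charge, at B3LYP-D3(BJ)/def2-SVP. By that count C1-C2 has made 18% of its change in bond order at the transition state, and O3-C8 has made 67% of its change in bond order. In the calculation on average the two forming and breaking bonds stand at 42% of their change in bond order. As to the position of the saddle point, the blind forecast that the transition state would be early does not hold: this is a central transition state. Regarding the course of the rearrangement, the path runs in one stage, and along the path C1-C2 lags behind O3-C8.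

There remains the height of the saddle point. A convention is needed at this point: energies are given in free energy (low modes after Grimme, 1 atm) at ωB97M-V/def2-TZVP//B3LYP-D3(BJ)/def2-SVP in the gas phase, unless something else is named, and a barrier is counted from the minimum at the reactant end of the path. The rearrangement as a whole comes with a -12.0 kcal/mol reaction energy in free energy (low modes after Grimme, 1 atm) between the minima at the two ends of the path at ωB97M-V/def2-TZVP//B3LYP-D3(BJ)/def2-SVP in the gas phase. The choice of functional matters for the climb: keeping the structures of the saddle point and of the minima on both sides as B3LYP-D3(BJ)/def2-SVP gave them, the barrier in free energy (low modes after Grimme, 1 atm) above the minimum at the reactant end of the path in the gas phase is 22.9 kcal/mol at B3LYP-D3(BJ)/def2-SVP, 24.8 kcal/mol at B3LYP/6-31G(d), 32.2 kcal/mol at ωB97X-D/def2-SVP, 30.0 kcal/mol at ωB97X-D/def2-TZVP and 31.8 kcal/mol at ωB97M-V/def2-TZVP. Against the value named at the close of that series, the blind forecast of 27.0 kcal/mol for the barrier in free energy (low modes after Grimme, 1 atm) above the minimum at the reactant end of the path at ωB97M-V/def2-TZVP//B3LYP-D3(BJ)/def2-SVP in the gas phase was 4.8 kcal/mol too low.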